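Two bonds have to be made in this step, `C/[C:7](c1ccccc1Cl)=[S+:8]\[O-:6].FC(F)(F)[C:4]#[CH:9]>>C[C@@:7]1(c2ccccc2Cl)[S:8][O:6][CH:9]=[C:4]1C(F)(F)F`: C7-C4 and O6-C9. Nothing in the drawing has to be broken outright, but C7-S8 drops to a single bond and the triple bond C4-C9 ends up as the double bond of the new ring. The step drawn here, read from left to right, is a 1,3-dipolar cycloaddition of a sulfine (a thiocarbonyl oxide) to an alkyne.

Reading this as someone who makes rings, I start with what goes where. On the left, C7 carries a methyl group and a chlorophenyl ring and is double-bonded to S8. S8 has the formal plus charge, and O6, bonded to S8, has the formal minus charge. In the alkyne, C4 carries the trifluoromethyl group and C9 carries the hydrogen. The two alkyne ends differ, so two ways of joining the partners can be drawn; the one here pairs C7 with C4 and O6 with C9. The product ring has five atoms, and going round it one meets C7, S8, O6, C9 and C4. C7 ends up with four bonds, to the methyl group, the chlorophenyl ring, S8 and C4. Both formal charges are gone in the product as drawn, and the trifluoromethyl group stays on C4.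

Two conventions hold for all that comes next. What follows is electronic energy at B3LYP-D3(BJ)/def2-SVP in the gas phase wherever nothing else is named, with each barrier counted from the complex of the two partners. The charges are IAO charges and the bond orders are of Wiberg's kind, in the IAO basis.

How far apart are C7 and C4, and O6 and C9, near the start of the stretch? At 3% of the stretch of the path in which the bonds change the electronic energy at B3LYP-D3(BJ)/def2-SVP in the gas phase is 10.0 kcal/mol above the complex of the two partners, with C7-C4 at 2.73 Å (bond order 0.05), O6-C9 at 2.40 Å (0.09).

Where does the transition state lie, and where do the same atoms stand there? The transition state lies at 37% of the stretch of the path in which the bonds change. At 37% of the stretch of the path in which the bonds change the electronic energy at B3LYP-D3(BJ)/def2-SVP in the gas phase is 18.0 kcal/mol above the complex of the two partners, with C7-C4 at 2.39 Å (bond order 0.25), O6-C9 at 1.99 Å (0.38).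

How high is the barrier for the synthetic chemist who wants this ring? The calculation gives an 18.0 kcal/mol barrier in electronic energy above the complex of the two partners at B3LYP-D3(BJ)/def2-SVP in the gas phase, set beside a 24.9 kcal/mol barrier in electronic energy above the complex of the two partners at ωB97M-V/def2-TZVP//B3LYP-D3(BJ)/def2-SVP in the gas phase.

How far have the bond changes come at the transition state? Judged by how far the bond changes have come at the transition state, 29% on average (under 40% early, over 60% late), the transition state is early; the per cent of the stretch says where it lies on the way, which is another measure. The path runs in one stage.

At 37% of the stretch of the path in which the bonds change the path is not yet at its end: the energy there lies 74.1 kcal/mol above the minimum at the product end of the path. Over the whole step the calculation gives a -56.1 kcal/mol reaction energy in electronic energy between the minima at the two ends of the path at B3LYP-D3(BJ)/def2-SVP in the gas phase. The def2-SVP basis is too small for the bonds of oxidised sulfur. With the geometries unchanged, a better level, ωB97M-V/def2-TZVP, gives this step a reaction energy of -49.7 kcal/mol.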